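Notes to self on one radical step: `N#Cc1c[c:4]c(c(c1)NC(=O)Nc1cccc(F)c1)OC[CH:1]=[CH2:8]>>N(c1c2[c:4](cc(c1)C#N)[CH2:8][CH:1]CO2)C(Nc1cccc(F)c1)=O`. C4 is the ring carbon with the open valence and bears no hydrogen. Its neighbour carries the ether oxygen, and the urea nitrogen stands on the next ring carbon beyond that one. The cyano group sits meta to C4. On the allyl group, C8 is the terminal methylene and C1 the inner carbon, and a methylene links C1 to the oxygen. Which bonds change? C8-C4 forms, and C8-C1 drops to a single bond. The product carries its open valence on C1. What happens here is an attack of an aryl radical on an allyl group that makes a six-membered ring.

From the structures one would expect a very reactive aryl radical to add readily at the unsubstituted terminal carbon. The forecaster reasoned that the short tether must twist the allyl unit, and that this twist would add some cost to the barrier. The forecaster thought a strong sigma bond gained for a weak pi bond should make the transition state early. Swapping a poorly stabilised aryl radical for a far more stable alkyl radical should push the same way. An early transition state should keep the forming C8-C4 bond long.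

Now the geometry. The reactant carries C8-C1 at 1.32 Å in the path's first minimum. The saddle point shows C8-C4 measuring 2.33 Å at the transition state and C8-C1 at 1.35 Å at the transition state. The forecast of 2.30 Å for C8-C4 is 0.03 Å shorter than the calculated value. The product has a C8-C4 distance of 1.51 Å in the path's last minimum and C8-C1 at 1.48 Å at the path's product end.

For the height, values are gas-phase electronic energy, counted from the minimum on the reactant side. The origin of the energies and geometries is OrbMol v2, which is a neural network potential. The calculation finds a 5.7 kcal/mol barrier for this closure. The blind guess of 7.5 kcal/mol for the barrier lies 1.8 kcal/mol over the calculated value. On the product side, the step comes with a reaction energy of -39.4 kcal/mol from start to end of the path. A single starting conformer lies behind the barrier. The potential approximates ωB97M-V in def2-TZVPD.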